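`[CH2:7]=[O+:2][O-:5].COc1ccccc1[CH:8]=[CH2:1]>>COc1ccccc1[C@@H:8]1[O:5][O:2][CH2:7][CH2:1]1`

`[CH2:7]=[O+:2][O-:5].C1CC1[CH:8]=[CH2:1]>>C1CC1[C@H:8]1[O:5][O:2][CH2:7][CH2:1]1`

The pair shown is made of two reactions of a single class: each time, from left to right as drawn, a 1,3-dipolar cycloaddition of a carbonyl oxide to an alkene.

The single change between the two reactions is the group on C8: a 2-methoxyphenyl group in the 2-methoxyphenyl member, a cyclopropyl group in the cyclopropyl member. The left-hand side of each member holds two separate molecules. One is the carbonyl oxide, the same in both, a chain of three atoms in which the methylene carbon C7 is double-bonded to the positively charged O2, which in turn bears the negatively charged O5. The other is the alkene, whose terminal methylene carbon C1 is double-bonded to C8. The right-hand side of each member holds one molecule, a saturated five-membered ring whose atoms in sequence are C8, O5, O2, C7 and C1. Two bonds form in both members: C7-C1 and O5-C8. C7-O2 drops to a single bond, and C1-C8 drops to a single bond. The formal charges on O2 and O5 are gone on the right-hand side. The changed group sits directly on C8, an atom whose bonds change: on the left-hand side C8 is an alkene carbon, on the right-hand side the ring carbon bonded to O5 and C1.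

Lower means more negative or less positive, and a lower member is named only where the two differ by more than 1.0 kcal/mol; right-hand side less left-hand side, taken between the separate, relaxed molecules of the two sides: that is either member's reaction energy; the level B3LYP-D3(BJ)/def2-SVP and the gas phase are common to the four reaction energies; the four numbers rest on the structures optimised at B3LYP-D3(BJ)/def2-SVP, on which the harmonic frequencies are computed at the same level; zero-point correction means adding, for each molecule, the energy that its harmonic vibrations keep at absolute zero.

The 2-methoxyphenyl member has a reaction energy of -67.7 kcal/mol in electronic energy, the cyclopropyl member one of -69.2 kcal/mol, so that the cyclopropyl member lies 1.5 kcal/mol lower.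

In the zero-point-corrected energy, -62.6 kcal/mol is computed as the reaction energy of the 2-methoxyphenyl member, -63.7 kcal/mol as that of the cyclopropyl member; the difference comes to 1.1 kcal/mol, and the lower value belongs to the cyclopropyl member.

The difference, the cyclopropyl member's reaction energy less the 2-methoxyphenyl member's, is what a formal exchange would cost or give: the cyclopropyl member's reaction forwards together with the 2-methoxyphenyl member's backwards.

From electronic energy to the zero-point-corrected energy, +5.1 kcal/mol is the shift of the 2-methoxyphenyl member's reaction energy and +5.5 kcal/mol that of the cyclopropyl member's; that takes the difference from -1.5 kcal/mol to -1.1 kcal/mol: a change of 0.4 kcal/mol.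

From 175 reactions of this class 196 pairs were formed and counted: a pair's difference changes by a median of 0.2 kcal/mol, against 5.2 kcal/mol for a reaction energy alone, both as sizes; in eight pairs out of ten the change is 0.4 kcal/mol or less; a lower member can be named in electronic energy in 136 pairs: in the zero-point-corrected energy the same member is lower in 130, the other in none, and the call is too close in 6; this pair is one of the pairs counted for the class.

In the case of one more pair from this class, no correction is applied: the difference in electronic energy is taken over in the zero-point-corrected energy, and eight times out of ten that misses by 0.4 kcal/mol or less; the lower member stays the lower in 130 of 136 pairs that can be ranked; a difference changes by 0.2 kcal/mol in the median, a reaction energy on its own shifts by 5.2 kcal/mol: at least twice as much; whether the harmonic treatment is right in itself, these counts do not say.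

This pair: a change of 0.4 kcal/mol in the difference, within the 0.4 kcal/mol that covers eight pairs in ten; the cyclopropyl member stays the lower member, in electronic energy and in the zero-point-corrected energy.

How often such an estimate holds was counted on some computed cases of the class; for further cases it may hold less often.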